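Read from the labelled reaction `COC(=O)c1cccc(-[n:6]2[n:7][n:3][c:1](C)[n:8]2)c1>>COC(=O)c1cccc([N-:6][N+:8]#[C:1]C)c1.[N:7]#[N:3]`, the bonds that have to be broken are C1-N3 and N6-N7, and none has to be made between atoms that were apart: C1-N8 and N7-N3 are ring bonds on the left and triple bonds on the right. The step drawn here, read from left to right, is a loss of dinitrogen from a 2,5-disubstituted tetrazole to a nitrile imine. The reactant is a methyl ester of benzoic acid that carries a tetrazole on its benzene ring. The ring carbon holding the ester group and the ring carbon holding the tetrazole are separated by one further ring carbon. The tetrazole is a five-membered ring of four nitrogen atoms and one carbon atom, and its atoms run N6, N7, N3, C1, N8 and back to N6. Two of these five bear a substituent: N6 is joined to the benzene ring, and C1 bears a methyl group. N7 and N3 stand side by side on the path from N6 to C1, and N8 links the same two atoms along the shorter path around the ring. Breaking C1-N3 and N6-N7 removes N7 and N3 as one adjacent pair. The ester group stands apart from the labelled atoms. New on the right is an open chain: C1 keeps its methyl group and has a triple bond to N8, N8 bears a formal positive charge, and N6 bears a formal negative charge between N8 and the benzene ring. The pair N7 and N3 is now a separate molecule held by its triple bond. On geometries from B3LYP-D3(BJ)/def2-SVP throughout: electronic energies in the gas phase, with barriers from the minimum at the reactant end of the path. This step's barrier is 38.3 kcal/mol at B3LYP-D3(BJ)/def2-SVP and 45.8 kcal/mol at ωB97M-V/def2-TZVP: it moves by +7.5 kcal/mol. The class's own record, 55 steps computed alike: a median move of +7.6 kcal/mol, eight of ten from +7.3 kcal/mol to +7.9 kcal/mol: this step lies inside that span. A next step of this class computed alike: its barrier at B3LYP-D3(BJ)/def2-SVP plus the class's median, give or take 0.3 kcal/mol, is what to expect at ωB97M-V/def2-TZVP: it held in eight of ten or more of these steps. For this step the sum is 45.9 kcal/mol and the barrier at ωB97M-V/def2-TZVP 45.8 kcal/mol: 0.1 kcal/mol apart, within the allowance; with nothing added the two barriers lie 7.5 kcal/mol apart; this step is one of the 55 steps counted.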